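Notes to self on the fragmentation of `NC(NO)C(=O)O`. The whole step, with labels, is `N[CH:2]([C:6](=O)O)[NH:7][OH:4]>>[H]/[N:7]=[CH:2]\N.O=[C:6](O)[OH:4]`.

The forecaster reasoned that the carboxyl carbon would in effect migrate from C2 onto the hydroxylamine oxygen. It reasoned that the nitrogen would give up that oxygen while taking up a double bond to C2. The forecaster argued that the amino group and N7 would both feed electron density into C2, so that the centre left by the departing carboxyl carbon would be stabilised. In the forecaster's view this should keep the cost under that of a bare carbon-carbon cleavage. The forecaster thought that the nitrogen-oxygen bond would be weak and easy to stretch. It reasoned that the carboxyl carbon would be electrophilic, so that O4 could attack it on release. Against all that, the forecaster judged that a four-centre arrangement with three bonds changing at once would give poor orbital overlap, and that the barrier would be set by this. For the geometry, the forecaster expected the carbon-carbon bond to be stretched considerably without being severed, and expected the nitrogen-oxygen bond to be stretched as well. The forecaster pictured both cleaving bonds as roughly midway with the forming bond trailing, so it guessed a central transition state.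

What the drawing alone says, for my own bookkeeping. C2 carries the amino group, the carboxyl carbon C6 and N7. N7 carries the hydroxyl oxygen O4. C6-O4 forms, C2-C6 breaks and N7-O4 breaks, while C2-N7 rises to a double bond. The products are `[H]/[N:7]=[CH:2]\N` and `O=[C:6](O)[OH:4]`. The reacting atoms C2, C6, O4 and N7 form a ring of four atoms at the transition state.

Now the calculated geometry, bond by bond. The carbon-carbon bond starts with C2-C6 measuring 1.54 Å at the reactant end of the path, and the optimised saddle point has C2-C6 measuring 1.76 Å at the transition state. The forecast of 2.10 Å for C2-C6 is 0.34 Å longer than the calculated value. The nitrogen-oxygen bond is next: the reactant minimum shows N7-O4 measuring 1.43 Å at the reactant end of the path, the saddle point N7-O4 measuring 1.91 Å at the transition state. On that distance, the forecast of 1.90 Å for N7-O4 is 0.01 Å shorter than the calculated value and counts as a hit. For completeness, the new bond appears with C6-O4 measuring 1.60 Å, and the path ends with C6-O4 measuring 1.31 Å at the product end of the path.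

How far has each bond come in electronic terms? A convention to note: the charges are IAO charges and the bond orders are of Wiberg's kind, in the IAO basis, at B3LYP-D3(BJ)/def2-SVP. The saddle point carries a bond order of 0.64 for C6-O4 at the transition state, a bond order of 0.59 for C2-C6 and a bond order of 0.47 for N7-O4. The bond that turns double in the drawing has a bond order of 1.22 for C2-N7. As shares of the full change, C6-O4 has made 54% of its change in bond order, C2-C6 has made 35% of its change in bond order and N7-O4 has made 56% of its change in bond order. The guess that the forming bond would trail does not hold: by these shares it is C2-C6 that trails. Averaged, the three forming and breaking bonds have made 48% of their change in bond order on average, and the calculation assigns a synchronicity of 0.86 at the transition state. Along the path the bonds change in one stage. Where the saddle point lies: the blind forecast that the transition state would be central holds: the saddle point is central.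

Charges, each atom beside its own reactant value. The carboxyl carbon goes from 0.51 e on C6 at the reactant end of the path to 0.59 e on C6 at the transition state. The central carbon has 0.06 e on C2 at the reactant end of the path and then 0.02 e on C2 at the transition state.

Energies come at the end. The convention for them: unless something else is named, an energy here is an electronic energy at M06-2X/def2-TZVP on geometries from B3LYP-D3(BJ)/def2-SVP in the gas phase, and a barrier is counted from the minimum at the reactant end of the path. The overall balance is a reaction energy in electronic energy between the minima at the two ends of the path at M06-2X/def2-TZVP//B3LYP-D3(BJ)/def2-SVP in the gas phase that comes to -49.2 kcal/mol. For the climb I want the spread over methods written down, so two other values go in as well. One method yields a barrier of 55.1 kcal/mol in electronic energy above the minimum at the reactant end of the path at B3LYP-D3(BJ)/def2-SVP in the gas phase. A second yields a barrier of 59.8 kcal/mol in electronic energy above the minimum at the reactant end of the path at ωB97M-V/def2-TZVP//B3LYP-D3(BJ)/def2-SVP in the gas phase. The value to keep is a barrier of 63.7 kcal/mol in electronic energy above the minimum at the reactant end of the path at M06-2X/def2-TZVP//B3LYP-D3(BJ)/def2-SVP in the gas phase. The blind forecast of 45.0 kcal/mol for the barrier in electronic energy above the minimum at the reactant end of the path at M06-2X/def2-TZVP//B3LYP-D3(BJ)/def2-SVP in the gas phase lies 18.7 kcal/mol under the calculated value.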